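What sits on or next to the atoms that react? That much can be read from the drawing, so the drawing comes before any energy. Take the (methoxycarbonyl)methyl member as a model, `COC(=O)C[C:2]1=[C:8](C)[CH2:9]O[CH2:5]1`. The ring drawn there has five atoms, one of them oxygen. C5 and C9 are both bonded to that oxygen, and each carries a hydrogen that has to leave: H5 on C5, H9 on C9. Next to C9 stands C8 with its methyl group, and every member has that methyl. Next to C5 stands C2, and the group on C2 is what varies.

What must change? The whole reaction is `COC(=O)C[C:2]1=[C:8](C)[CH2:9]O[CH2:5]1>>COC(=O)C[c:2]1[c:8](C)[cH:9]o[cH:5]1.[H][H]`. H9-C9 and C5-H5 break, and H9-H5 forms. C8-C2 drops to a single bond, while C9-C8 and C2-C5 each rise to a double bond. The ring ends up as a furan, and the two hydrogens leave as dihydrogen. All five members share these changes.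

What differs, then? Mainly the atom that ties the group to C2. The (methoxycarbonyl)methyl member uses a saturated carbon, and a methylene stands between its ester group and the ring. The methoxy member, `CO[C:2]1=[C:8](C)[CH2:9]O[CH2:5]1`, has oxygen directly on C2. The 4-(methoxycarbonyl)phenyl member, `COC(=O)c1ccc(C2=C(C)COC2)cc1`, has a benzene ring carbon there, with the ester group para to that link. The ethyl member, `CCC1=C(C)COC1`, again uses a saturated carbon. The 2-methoxyphenyl member, `COc1ccccc1C1=C(C)COC1`, again uses a benzene ring carbon, with its methoxy group ortho to the link. That makes three kinds of attachment among five members.

Can the barriers be ranked from this alone? The forecaster reasoned that the group on C2 would act mainly through conjugation. It expected that an aryl group would extend conjugation with the forming furan ring. A para ester should strengthen this by pulling density out of the developing pi system, and that should give the 4-(methoxycarbonyl)phenyl member the lowest barrier. The ortho methoxy group should twist the 2-methoxyphenyl group and reduce its conjugation, and that member would come next. The forecaster argued that the ester of the (methoxycarbonyl)methyl group would still withdraw inductively and would put this member behind those two. Ethyl would be a weak donor with no conjugative help, and it should come after that. The forecaster expected that the methoxy member would have the highest barrier, because its reactant would be a stabilized enol ether that would give up part of its donation in the furan.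

That is a full ranking, and a ranking needs numbers before anyone should trust it. What has to be known is the climb from each reactant to its transition state. The level is ωB97M-V/def2-TZVP//B3LYP-D3(BJ)/def2-SVP in the gas phase and the energies are given in electronic energy, unless something else is named; a barrier is counted from the reactant at its lowest located minimum. The blind forecast that the barriers would rise in the order the 4-(methoxycarbonyl)phenyl member, the 2-methoxyphenyl member, the (methoxycarbonyl)methyl member, the ethyl member and the methoxy member stays open: the calculation does not settle it: in rising order of the barrier in electronic energy above the reactant at its lowest located minimum at ωB97M-V/def2-TZVP//B3LYP-D3(BJ)/def2-SVP in the gas phase: the 4-(methoxycarbonyl)phenyl member, 54.0 kcal/mol, and the 2-methoxyphenyl member, 54.4 kcal/mol, and the ethyl member, 54.8 kcal/mol, and the methoxy member, 54.8 kcal/mol, and the (methoxycarbonyl)methyl member, 55.0 kcal/mol, about the same. How wide is the whole field? All five barriers lie inside a range of 1.0 kcal/mol between the lowest and the highest value of the barrier in electronic energy above the reactant at its lowest located minimum at ωB97M-V/def2-TZVP//B3LYP-D3(BJ)/def2-SVP in the gas phase in the series.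

Does any other quantity shift from member to member? The energy of the whole change, from the dihydrofuran to the furan and dihydrogen, is the natural one to test. In rising order of the reaction energy in electronic energy between the separate, relaxed molecules of the two sides at ωB97M-V/def2-TZVP//B3LYP-D3(BJ)/def2-SVP in the gas phase: the (methoxycarbonyl)methyl member, 15.7 kcal/mol, and the 4-(methoxycarbonyl)phenyl member, 15.7 kcal/mol, and the ethyl member, 15.7 kcal/mol, and the 2-methoxyphenyl member, 15.8 kcal/mol, and the methoxy member, 15.8 kcal/mol, about the same.

That speaks for the two ends of the path, and the sceptic still has to ask about the point between them. Two terms need fixing here: by bond order is meant the Wiberg bond order in the IAO basis, by charge the IAO charge, at B3LYP-D3(BJ)/def2-SVP. The transition state is central in all five members. What stands behind that word? For the member with oxygen on C2, the three forming and breaking bonds have made 48% of their change in bond order on average at the transition state of the methoxy member. With the ester-bearing benzene ring on C2, the three forming and breaking bonds have made 48% of their change in bond order on average at the transition state of the 4-(methoxycarbonyl)phenyl member.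

Do H9-C9 and C5-H5 keep pace with each other, given that only C5 has the varied group close by? C5-H5 and H9-C9 are about equally far along at the transition state of the methoxy member, and H9-C9 and C5-H5 are about equally far along at the transition state of the 4-(methoxycarbonyl)phenyl member. One index covers the evenness of the change as a whole, and it stands at a synchronicity of 0.94 at the transition state of the (methoxycarbonyl)methyl member and a synchronicity of 0.95 at the transition state of the methoxy member. The aryl members have a synchronicity of 0.94 at the transition state of the 4-(methoxycarbonyl)phenyl member and a synchronicity of 0.95 at the transition state of the 2-methoxyphenyl member. The ethyl group gives a synchronicity of 0.94 at the transition state of the ethyl member.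

Does the group leave any mark on the charges? The departing hydrogens are the place to begin: the optimised saddle point has H9 with a charge of -0.02 e at the transition state of the methoxy member and H5 with a charge of 0.00 e. Beside these stand H9 with a charge of 0.00 e at the transition state of the 4-(methoxycarbonyl)phenyl member and H5 with a charge of 0.00 e. One atom remains to be questioned: C5, bonded directly to C2. In rising order of the charge on C5 at the transition state: the methoxy member, -0.04 e; the (methoxycarbonyl)methyl member, 0.01 e, and the 4-(methoxycarbonyl)phenyl member, 0.01 e, and the ethyl member, 0.01 e, and the 2-methoxyphenyl member, 0.02 e, about the same.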